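Which bonds are made and broken, and between which atoms, in this step: `COC(=O)[C:4]1=[C:2](c2cccc(C#N)c2)[C@H:7]2O[C@@H:8]1[CH:5]=[CH:6]2>>COC(=O)[c:4]1[c:2](-c2cccc(C#N)c2)[cH:7]o[cH:8]1.[CH:6]#[CH:5]`?

As drawn, from left to right, this step is a retro-Diels-Alder loss of an alkyne from a 7-oxanorbornadiene to a furan.

C7-C6 and C8-C5 are the two bonds that break, and the drawing shows none forming between atoms that start apart. What is made here is bond order between atoms already joined: C7-C2 rises to a double bond, C4-C8 rises to a double bond, C5-C6 becomes a triple bond, and C2-C4 drops to a single bond.

Now read the reactant, `COC(=O)[C:4]1=[C:2](c2cccc(C#N)c2)[C@@H:7]2[CH:6]=[CH:5][C@H:8]1O2`, ring by ring. It is bicyclic. Its six-membered carbon ring runs C4, C2, C7, C6, C5, C8, and one oxygen atom bridges C7 and C8. That bridge also makes a five-membered ring of C7, C2, C4, C8 and the oxygen. The six-membered ring holds two double bonds as drawn, C2-C4 and C5-C6. C7 and C8 are the bridgehead atoms: each bears one hydrogen and the bridging oxygen, C7 is joined to C2 and C6, and C8 to C4 and C5. The substituents stand on one double bond: C4 carries the methyl ester group, and C2 carries a phenyl ring with a cyano group at its meta position. C5 and C6 carry one hydrogen each and nothing else. The two carbon-oxygen bonds of the bridge, the ester group and the cyano group hold no bond that changes.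

The five-membered ring with the oxygen is what remains, now as the furan `COC(=O)[c:4]1[cH:8]o[cH:7][c:2]1-c1cccc(C#N)c1`, with its two new double bonds and a hydrogen on each of C7 and C8. C5 and C6 make up the separate molecule `C#C`, each with its one hydrogen.

Both barriers count from the reactant at its lowest located minimum, at B3LYP-D3(BJ)/def2-SVP in the gas phase, with geometries and harmonic frequencies of that level; in this class one molecule passes through the saddle point. The energy that vibrations keep at absolute zero, the zero-point energy, differs between starting point and saddle point: that difference is added. In electronic energy 39.7 kcal/mol, with zero-point energy 36.1 kcal/mol: this reaction's correction comes to -3.6 kcal/mol. Four in five of 196 counted reactions of the class show a correction from -3.4 kcal/mol to -2.3 kcal/mol, median -2.9 kcal/mol. What to try on a further reaction of the class: take off 2.9 kcal/mol, allow a margin of 0.6 kcal/mol; at least four cases in five stayed inside that. What the median correction gives here, 36.8 kcal/mol, misses the computed 36.1 kcal/mol by 0.7 kcal/mol: outside the margin.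

How often such an estimate holds was counted on some computed cases of the class; for further cases it may hold less often.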